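Let us put the step on the board: `CC[N-:4]/[N+:3](C)=[N:5]/C.C[C:1]#[CH:7]>>CC[N:4]1[N:3](C)[N:5](C)[C:1](C)=[CH:7]1`. The forecaster thought that the nitrogen chain on the left, with its formal negative charge on N4, would have a high-lying occupied orbital. As drawn, from left to right, this step is a 1,3-dipolar cycloaddition of an azimine to an alkyne. Partner A is `CC[N-:4]/[N+:3](C)=[N:5]/C`, which bears N3, N4 and N5, and partner B is `[CH:7]#[C:1]C`, which bears C1 and C7. It reasoned that partner A would act as the nucleophilic partner toward the alkyne.

Let us read the drawing carefully before we go on. N4 carries an ethyl group and the formal negative charge. N3 carries a methyl group and the formal positive charge. N5 carries a methyl group and is drawn with a double bond to N3. C1 bears a methyl group, and C7 is the terminal carbon with its hydrogen. Two bonds form, N5-C1 and N4-C7. N5-N3 drops to a single bond. C1-C7 goes from a triple bond to a double bond as drawn. The product `CCN1C=C(C)N(C)N1C` is a five-membered ring.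

The forecaster judged the methyl group on C1 to be a weak polarising influence. The forecaster reasoned that C1 should be the more substituted and slightly more electron-rich end and that C7 should be the accessible, more electrophilic one, but was probably mistaken about this polarity, since the methyl group tends to make C7 the more electron-rich end. It expected N4, the anionic end, to lead the bonding to C7. It expected N4-C7 to be the shorter distance at the transition state and N5-C1 the longer. The forecaster argued that trading two pi bonds for two new sigma bonds would make the closure strongly downhill. It reasoned that quenching the charge separation in the dipole would add to this. The forecaster inferred a figure for the barrier from that, counted above the separated molecules. The forecaster concluded that such a closure would pass through an early transition state with the forming bonds still long and the alkyne only beginning to bend.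

Now we turn to the calculation. The path runs in one stage, and the saddle point has a single imaginary frequency of 361i cm-1. The reacting atoms there form a ring of five atoms. N5-C1 makes up 50% of the stretching of the two forming bonds in the imaginary mode, and N4-C7 makes up 50% of the stretching of the two forming bonds in the imaginary mode.

Take the bond at the methyl-bearing carbon. The optimised structures have N5-C1 at 1.43 Å at the product end of the path and N5-C1 at 2.26 Å at the transition state. The forecast of 2.35 Å for N5-C1 is 0.09 Å longer than the calculated value and counts as a hit. At the terminal carbon we write down N4-C7 at 1.42 Å at the product end of the path and N4-C7 at 2.08 Å at the transition state. The forecast of 2.15 Å for N4-C7 is 0.07 Å longer than the calculated value and counts as a hit.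

Next we need a measure for the bonds, and we agree on one: by bond order is meant the Wiberg bond order in the IAO basis, by charge the IAO charge, at B3LYP-D3(BJ)/def2-SVP. The saddle point carries N5-C1 with a bond order of 0.29 at the transition state and N4-C7 with a bond order of 0.36. Along the old framework it has N5-N3 with a bond order of 1.31, N4-N3 with a bond order of 1.29 and C1-C7 with a bond order of 2.48. How far have the new bonds come? N5-C1 has made 27% of its change in bond order, and N4-C7 has made 34% of its change in bond order. On average the two forming bonds stand at 31% of their change in bond order. The blind forecast that the transition state would be early holds: the transition state is early.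

How much charge has moved between the partners at this point? Partner A has given up 0.05 e of charge at the transition state, and partner B has taken up 0.05 e of charge at the transition state.

Before any energy goes on the board, we fix how it is counted: barriers are counted from the separated molecules; unless something else is named they are given in electronic energy, in the gas phase, at B3LYP-D3(BJ)/def2-TZVP//B3LYP-D3(BJ)/def2-SVP. Partner A has the HOMO of partner A at -5.3 eV at B3LYP-D3(BJ)/def2-SVP and the LUMO of partner A at -0.7 eV at B3LYP-D3(BJ)/def2-SVP. Partner B has the HOMO of partner B at -7.3 eV at B3LYP-D3(BJ)/def2-SVP and the LUMO of partner B at 1.3 eV at B3LYP-D3(BJ)/def2-SVP. The gap from the HOMO of partner A to the LUMO of partner B at B3LYP-D3(BJ)/def2-SVP, 6.6 eV, and the gap from the HOMO of partner B to the LUMO of partner A at B3LYP-D3(BJ)/def2-SVP, 6.6 eV, are about the same.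

What does it cost to bring the two partners into their saddle-point shapes? The electronic distortion energy of partner A at B3LYP-D3(BJ)/def2-SVP in the gas phase, 23.3 kcal/mol, is larger than that of partner B, 10.1 kcal/mol. Set beside those costs stands an electronic interaction energy of -10.0 kcal/mol between the two distorted partners at the transition state at B3LYP-D3(BJ)/def2-SVP in the gas phase. For the step as a whole the calculation has a reaction energy of -45.6 kcal/mol in electronic energy between the separate, relaxed molecules of the two sides at B3LYP-D3(BJ)/def2-TZVP//B3LYP-D3(BJ)/def2-SVP in the gas phase.

How high is the climb itself? In the calculation, on the geometries optimised at B3LYP-D3(BJ)/def2-SVP, the saddle point's and those of the minima on both sides, the barrier in electronic energy above the separated molecules in the gas phase comes to 23.5 kcal/mol at B3LYP-D3(BJ)/def2-SVP, 26.8 kcal/mol at M06-2X/6-311+G(d,p), 24.9 kcal/mol at M06-2X/6-31G(d), 29.6 kcal/mol at ωB97X-D/def2-TZVP and 26.6 kcal/mol at B3LYP-D3(BJ)/def2-TZVP. The blind forecast of 14.0 kcal/mol for the barrier in electronic energy above the separated molecules at B3LYP-D3(BJ)/def2-TZVP//B3LYP-D3(BJ)/def2-SVP in the gas phase lies 12.6 kcal/mol under the calculated value.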